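We start with what the forecaster has in front of it: the structures, the bonds that change, the level and the medium, and nothing at all that the calculation produces. Let us put the reaction on the board: `c1ccc(O[C:6]([CH:4]=[C:9]=[O:10])=[O:1])cc1.[CH2:8]=[O:2]>>c1ccc(O[C:6]2=[CH:4][C:9](=[O:10])[O:2][CH2:8][O:1]2)cc1`. The step drawn here, read from left to right, is a [4+2] cycloaddition of an alpha-oxoketene with a carbonyl compound to a 1,3-dioxin-4-one. Partner A is `[O:10]=[C:9]=[CH:4][C:6](=[O:1])Oc1ccccc1`, which bears O1, C4, C6, C9 and O10, and partner B is `[CH2:8]=[O:2]`, which bears O2 and C8.

Let us read the drawing slowly. In partner A, C9 is double-bonded to O10 and to C4. C4 links C9 to C6, and C6 carries O1 and the phenoxy group. Partner B is the carbonyl of O2 and C8. Two bonds form, O1-C8 and C9-O2. The product is a six-membered ring. In the drawing, C6-C4 rises to a double bond. O1-C6 drops to a single bond, and so do C4-C9 and C8-O2. O10 stays on C9 as a carbonyl in the product, and the phenyl ring takes no part in the bonds that change as drawn.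

Now we walk through the forecaster's reasoning. The forecaster judged C9 to be a hard electrophilic site. The forecaster pictured O2 adding to C9 as the opening event. The forecaster thought that the phenoxy group would make O1 a better nucleophile. One would expect O1 to close onto C8 subsequently, as C8 should grow electrophilic once O2 donates. The forecaster expected C9-O2 to be well on its way at the saddle point and O1-C8 to be still loose.

On the energy side, the forecaster reasoned that the cost would lie mostly in lost conjugation of the ketene and in bending the carbonyl of partner B. The forecaster reasoned that a partner as small as this one would add almost no further penalty. From those costs it inferred a definite figure for the barrier above the complex of the two partners. Last comes the look of the saddle point. The forecaster argued that these lengths at the saddle point would place the transition state midway between the partners and the product. It concluded that the transition state would be central.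

Now we open the calculation and go to the saddle point, one new bond at a time. The optimised structure has an O1-C8 distance of 2.14 Å at the transition state. The forecast of 2.35 Å for O1-C8 came out 0.21 Å too long. The other new bond shows a C9-O2 distance of 2.01 Å. The forecast of 1.85 Å for C9-O2 came out 0.16 Å too short. To give those lengths a scale, we write the finished bonds beside them: an O1-C8 distance of 1.43 Å at the product end of the path and a C9-O2 distance of 1.40 Å.

Next we want energies, and we fix the convention on the board: energies are given in electronic energy at ωB97M-V/def2-TZVP//B3LYP-D3(BJ)/def2-SVP in the gas phase, unless something else is named, and a barrier is counted from the complex of the two partners. For the whole step the calculation finds a -18.2 kcal/mol reaction energy in electronic energy between the minima at the two ends of the path at ωB97M-V/def2-TZVP//B3LYP-D3(BJ)/def2-SVP in the gas phase. What does it cost to bring the partners into their saddle-point shapes? The electronic distortion energy of partner B at B3LYP-D3(BJ)/def2-SVP in the gas phase, 1.7 kcal/mol, is smaller than that of partner A, 14.0 kcal/mol. Against this distortion stands an electronic interaction energy of -16.1 kcal/mol between the two distorted partners at the transition state at B3LYP-D3(BJ)/def2-SVP in the gas phase. For the frontier orbitals, the gap from the HOMO of partner A to the LUMO of partner B at B3LYP-D3(BJ)/def2-SVP, 5.5 eV, and the gap from the HOMO of partner B to the LUMO of partner A at B3LYP-D3(BJ)/def2-SVP, 5.5 eV, are about the same. Now the height of the saddle point itself, which we write down line by line. The barrier in electronic energy above the complex of the two partners in the gas phase, always with the saddle point and the minima on both sides as optimised at B3LYP-D3(BJ)/def2-SVP, comes to 5.2 kcal/mol at B3LYP-D3(BJ)/def2-SVP, 7.3 kcal/mol at B3LYP-D3(BJ)/def2-TZVP, 10.1 kcal/mol at ωB97X-D/6-311+G(d,p), 9.9 kcal/mol at ωB97X-D/def2-TZVP and 9.2 kcal/mol at ωB97M-V/def2-TZVP. The blind forecast of 13.0 kcal/mol for the barrier in electronic energy above the complex of the two partners at ωB97M-V/def2-TZVP//B3LYP-D3(BJ)/def2-SVP in the gas phase came out 3.8 kcal/mol too high.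

Where on the path does the saddle point stand? We answer with bond orders, and the convention goes on the board: the charges are IAO charges and the bond orders are of Wiberg's kind, in the IAO basis, at B3LYP-D3(BJ)/def2-SVP. Inside partner A we read C6-C4 with a bond order of 1.17 at the transition state, O1-C6 with a bond order of 1.59 and C4-C9 with a bond order of 1.47. The board also takes O10-C9 with a bond order of 2.03 and C8-O2 with a bond order of 1.72. For the two new bonds we write O1-C8 with a bond order of 0.19 and C9-O2 with a bond order of 0.26. O1-C8 stands at 19% of its change in bond order, and C9-O2 stands at 27% of its change in bond order. The two forming bonds have made 23% of their change in bond order on average, with a synchronicity of 0.84 at the transition state. The blind forecast that the transition state would be central does not hold: the transition state is early.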